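Two bonds are drawn as changing at silicon, in `CC(=O)OC[SiH2:3][N:5](C)[C:7](C)=[O:2]>>CC(=O)OC[SiH2:3][O:2]/[C:7](C)=[N:5]/C`: Si3-N5 has to break and Si3-O2 has to form. In the reactant, Si3 is bonded to N5, which carries a methyl group and the carbonyl carbon C7. In the product, Si3 is bonded to O2, and C7 is joined to N5 by the double bond. In the same step, as drawn, N5-C7 rises to a double bond and C7-O2 drops to a single bond. The ester group at the far end of the methylene link is drawn alike on both sides. The step drawn here, read from left to right, is a 1,3-shift of a silyl group from nitrogen to oxygen.

How high is the saddle point between these two structures? Does one number describe it when the kind of energy is changed, and when the level is changed on the same geometries?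

A barrier needs a convention before it is a number. Unless the sentence names something else, read every energy as electronic energy at ωB97M-V/def2-TZVP on geometries from B3LYP-D3(BJ)/def2-SVP in the gas phase and every barrier as measured from the reactant at its lowest located minimum. On this footing the calculation assigns the step a barrier of 15.1 kcal/mol above the reactant at its lowest located minimum, in electronic energy at ωB97M-V/def2-TZVP//B3LYP-D3(BJ)/def2-SVP in the gas phase.

The kinds of energy can now be taken in turn. Next comes a barrier of 14.3 kcal/mol above the reactant at its lowest located minimum, in electronic energy with zero-point energy at ωB97M-V/def2-TZVP//B3LYP-D3(BJ)/def2-SVP in the gas phase. Then comes a barrier of 14.1 kcal/mol above the reactant at its lowest located minimum, in enthalpy at ωB97M-V/def2-TZVP//B3LYP-D3(BJ)/def2-SVP in the gas phase.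

The free energy of activation is the difference in free energy between the transition state and the reactant, at a stated temperature and standard state.

The harmonic treatment of the vibrations gives a barrier of 14.0 kcal/mol above the reactant at its lowest located minimum, in free energy (harmonic, 1 atm) at ωB97M-V/def2-TZVP//B3LYP-D3(BJ)/def2-SVP in the gas phase. Separate handling of the low modes leads to a barrier of 14.3 kcal/mol above the reactant at its lowest located minimum, in free energy (low modes after Grimme, 1 atm) at ωB97M-V/def2-TZVP//B3LYP-D3(BJ)/def2-SVP in the gas phase. The other standard state brings a barrier of 14.0 kcal/mol above the reactant at its lowest located minimum, in free energy (harmonic, 1 M) at ωB97M-V/def2-TZVP//B3LYP-D3(BJ)/def2-SVP in the gas phase. With the low modes handled separately, it brings a barrier of 14.3 kcal/mol above the reactant at its lowest located minimum, in free energy (low modes after Grimme, 1 M) at ωB97M-V/def2-TZVP//B3LYP-D3(BJ)/def2-SVP in the gas phase.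

The same comparison can be read at the level that supplied the geometries. Going from electronic energy to electronic energy with zero-point energy at B3LYP-D3(BJ)/def2-SVP in the gas phase moves the barrier, counted from the reactant at its lowest located minimum, by 0.8 kcal/mol: the two values count as about the same. Going from electronic energy to enthalpy at B3LYP-D3(BJ)/def2-SVP in the gas phase moves the barrier, counted from the reactant at its lowest located minimum, by 1.0 kcal/mol: the two values count as about the same. Going from electronic energy to free energy (harmonic, 1 atm) at B3LYP-D3(BJ)/def2-SVP in the gas phase lowers the barrier, counted from the reactant at its lowest located minimum, by 1.1 kcal/mol. Going from electronic energy to free energy (low modes after Grimme, 1 atm) at B3LYP-D3(BJ)/def2-SVP in the gas phase moves the barrier, counted from the reactant at its lowest located minimum, by 0.8 kcal/mol: the two values count as about the same.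

What remains is the electronic method, with the structures held fixed. With the saddle point and the minima on both sides kept as optimised at B3LYP-D3(BJ)/def2-SVP, the barrier in electronic energy above the reactant at its lowest located minimum in the gas phase comes to 17.2 kcal/mol at B3LYP-D3(BJ)/def2-SVP, 16.1 kcal/mol at M06-2X/6-31G(d), 16.9 kcal/mol at ωB97X-D/def2-SVP and 15.1 kcal/mol at ωB97M-V/def2-TZVP. With B3LYP-D3(BJ)/def2-SVP as the reference, M06-2X/6-31G(d)//B3LYP-D3(BJ)/def2-SVP gives a barrier, counted from the reactant at its lowest located minimum, that is 1.1 kcal/mol lower, in electronic energy in the gas phase. With B3LYP-D3(BJ)/def2-SVP as the reference, ωB97X-D/def2-SVP//B3LYP-D3(BJ)/def2-SVP moves the barrier, counted from the reactant at its lowest located minimum, by no more than 0.3 kcal/mol, in electronic energy in the gas phase: the two values count as about the same.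

Where does the step lead? The path ends with a 4.6 kcal/mol reaction energy between the minima at the two ends of the path, in electronic energy at B3LYP-D3(BJ)/def2-SVP in the gas phase. The path also carries a 2.8 kcal/mol reaction energy between the minima at the two ends of the path, in electronic energy at ωB97M-V/def2-TZVP//B3LYP-D3(BJ)/def2-SVP in the gas phase.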